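Look at what the forecaster had in front of it: the structures, the bonds that change, the level and the medium. It had no number of the calculation at all. You can start from the same place, with the reaction as drawn: `C[N-:9][N+:5]#[C:7]C(F)(F)F.COC(=O)C[C:8]#[CH:3]>>COC(=O)C[c:8]1[c:7](C(F)(F)F)[n:5][n:9](C)[cH:3]1`. The step drawn here, read from left to right, is a 1,3-dipolar cycloaddition of a nitrile imine to an alkyne. Partner A is `C[N-:9][N+:5]#[C:7]C(F)(F)F`, which bears N5, C7 and N9, and partner B is `[CH:3]#[C:8]CC(=O)OC`, which bears C3 and C8.

What can you read off the drawing? In partner A, N9 carries the methyl group and a formal negative charge. N5 carries a formal positive charge and is triply bonded to C7, and C7 bears the trifluoromethyl group. In partner B, C3 is the terminal alkyne carbon and C8 the internal one, and a methylene on C8 leads to the ester group. C7-C8 and N9-C3 form, and the product has a five-membered ring of C7, C8, C3, N9 and N5.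

What would somebody make of this with no computer at hand? The forecaster reasoned that the ring closure would be strongly exothermic, so the transition state should sit early on the path, with both forming bonds still long. And the barrier? The forecaster reasoned that the trifluoromethyl group would make C7 the electrophilic end of the dipole. It expected C3 to be the more nucleophilic alkyne carbon, so the pairing of C7 with C8 would be the weaker electronic match. The forecaster also argued that the methylene arm on C8 would sit near the trifluoromethyl group and add some cost. It concluded that this orientation would carry a raised barrier. And the two forming bonds? The forecaster reasoned that the C7 terminus would be the one most engaged in the early orbital interaction. It expected C7-C8 to be the shorter of the two, with N9-C3 trailing slightly.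

Now to the calculation, and to the height of the barrier. One convention comes before any energy: unless something else is named, barriers are counted from the separated molecules and given in electronic energy, in the gas phase, at ωB97M-V/def2-TZVP//B3LYP-D3(BJ)/def2-SVP. Level after level on the same structures (the saddle point and the minima on both sides, from B3LYP-D3(BJ)/def2-SVP), the barrier in electronic energy above the separated molecules in the gas phase reads 5.6 kcal/mol at M06-2X/6-311+G(d,p), 7.0 kcal/mol at ωB97X-D/6-311+G(d,p), 9.3 kcal/mol at ωB97X-D/def2-TZVP and 6.6 kcal/mol at ωB97M-V/def2-TZVP. The blind forecast of 13.0 kcal/mol for the barrier in electronic energy above the separated molecules at ωB97M-V/def2-TZVP//B3LYP-D3(BJ)/def2-SVP in the gas phase was 6.4 kcal/mol too high. For the step as a whole, the calculation gives a reaction energy of -118.8 kcal/mol at ωB97M-V/def2-TZVP//B3LYP-D3(BJ)/def2-SVP in the gas phase, in electronic energy, between the separate, relaxed molecules of the two sides. What about the frontier orbitals of the two partners? The gap from the HOMO of partner B to the LUMO of partner A at B3LYP-D3(BJ)/def2-SVP, 5.9 eV, is smaller than the gap from the HOMO of partner A to the LUMO of partner B at B3LYP-D3(BJ)/def2-SVP, 7.0 eV.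

Turn next to the geometry of the saddle point. The optimised structure has C7-C8 measuring 2.38 Å at the transition state, and the forecast of 2.25 Å for C7-C8 was 0.13 Å too short, which counts as a hit. At the nitrogen end of the new ring you find N9-C3 measuring 2.37 Å; the forecast of 2.32 Å for N9-C3 was 0.05 Å too short, which counts as a hit. For scale, the calculation has C7-C8 measuring 1.42 Å at the product end of the path and N9-C3 measuring 1.36 Å.

A word on terms: by bond order is meant the Wiberg bond order in the IAO basis, by charge the IAO charge, at B3LYP-D3(BJ)/def2-SVP. How far have the forming bonds come, then? The saddle point carries a bond order of 0.22 for C7-C8 at the transition state and a bond order of 0.20 for N9-C3. The bonds already present in the two molecules stand there with a bond order of 1.54 for N5-N9, a bond order of 2.01 for C7-N5 and a bond order of 2.63 for C8-C3. Measured along the whole path, C7-C8 has made 16% of its change in bond order, and N9-C3 has made 16% of its change in bond order. C7-C8 and N9-C3 are about equally far along at the transition state, with a synchronicity of 0.98 at the transition state. And how many stages do you count? The path has a single stage. As to the look of this saddle point, the blind forecast that the transition state would be early holds: this is an early transition state.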